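Which bonds have to be made and which broken in `C[C:6](C)=[S+:1][O-:4].C[C:9]#[C:3]C1OCCO1>>C[C:6]1(C)[S:1][O:4][C:9](C)=[C:3]1C1OCCO1`? As drawn, from left to right, this step is a 1,3-dipolar cycloaddition of a sulfine (a thiocarbonyl oxide) to an alkyne.

Two new bonds are needed, C6-C3 and O4-C9. On the product side C6-S1 drops to a single bond, and C3-C9, a triple bond in the alkyne, stands as a double bond. No pair of atoms bonded on the left is parted on the right. In the sulfine, C6 carries two methyl groups and is bonded to S1. S1 has a formal positive charge, and its neighbour O4 has a formal negative charge. In the alkyne, C9 carries a methyl group. C3 carries a ring, attached through the carbon that lies between the ring's two oxygens. That ring has five atoms: two oxygens and three carbons, the other two carbons being methylene groups. The product has no formal charges. Its new ring also has five atoms: one sulfur, one oxygen and three carbons. This ring runs S1, O4, C9, C3, C6 and back to S1. C6 now has four single bonds, and O4 has two single bonds, to S1 and C9.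

The geometries come from B3LYP-D3(BJ)/def2-SVP and stay the same at both levels; electronic energies in the gas phase are used throughout; each reaction energy is taken between the separate, relaxed molecules of the two sides. The reaction energy of this step is -62.5 kcal/mol at B3LYP-D3(BJ)/def2-SVP, -51.5 kcal/mol at ωB97M-V/def2-TZVP; that is a shift of +11.0 kcal/mol. Over 679 counted steps of this class, the shift has its median at +11.6 kcal/mol; +9.0 kcal/mol to +13.7 kcal/mol holds eight of ten; among those counted, this step lies inside that span. For a further step of this class, the class's rule gives its reaction energy at ωB97M-V/def2-TZVP as the one at B3LYP-D3(BJ)/def2-SVP plus 11.6 kcal/mol, usually to within 2.6 kcal/mol (how far the span above reaches from its median); what the margin covers is the shift's spread among the counted steps, not the error of either level. Worked on this step, -62.5 kcal/mol plus 11.6 kcal/mol makes -50.9 kcal/mol, against -51.5 kcal/mol at ωB97M-V/def2-TZVP; the difference, 0.6 kcal/mol, is inside the margin.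

How often such an estimate holds was counted on some computed cases of the class; for further cases it may hold less often.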